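How much does it cost to tie the two ends of this open chain into a ring? Take the drawing first: `CC(C)C[C:7](=[CH2:3])[N-:8][N+:5]#[C:9]C>>CC(C)C[C:7]1=[N:8][N:5]=[C:9](C)[CH2:3]1`. The step drawn here, read from left to right, is a 1,5-electrocyclisation of an N-vinyl nitrile imine.

Read the left side with me. C7 carries the branched alkyl chain, and it holds the terminal methylene, C3, through a double bond. C7 is also bonded to N8, which bears the formal negative charge. N8 is bonded to N5, which bears the formal positive charge, and N5 is triple-bonded to C9, which holds a methyl group.

What has to happen? One new bond forms, C9-C3, and it closes a five-membered ring of C7, N8, N5, C9 and C3. No bond breaks. In the drawn product C7-C3 drops to a single bond, N8-C7 rises to a double bond, and C9-N5 goes from triple to double. The ring carries no formal charges.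

That leaves you with open questions. How long is C9-C3 at the saddle point? Do the other bonds keep pace with it? Does charge shift on either carbon as the two ends meet?

The bond orders are of Wiberg's kind, in the IAO basis and the charges are IAO charges, at B3LYP-D3(BJ)/def2-SVP. Start with the new bond. The optimised structure has C9-C3 at 2.40 Å at the transition state, and a C9-C3 bond order of 0.33. C9-C3 stands at 26% of its change in bond order. This is an early transition state.

What of the old bonds? The calculation finds a C7-C3 bond order of 1.52 at the transition state and an N8-C7 bond order of 1.33. For the two remaining bonds there is a C9-N5 bond order of 2.07 and an N8-N5 bond order of 1.32. Along the path the bonds change in one stage.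

Now the two carbons that meet. The methylene end shows a charge of -0.39 e on C3 at the reactant end of the path and a charge of -0.39 e on C3 at the transition state. The methyl-bearing end shows a charge of 0.01 e on C9 at the reactant end of the path and a charge of 0.07 e on C9 at the transition state.

And the cost? The level is ωB97M-V/def2-TZVP//B3LYP-D3(BJ)/def2-SVP in the gas phase and the energies are given in electronic energy, unless something else is named; a barrier is counted from the minimum at the reactant end of the path. The calculation gives a barrier of 14.5 kcal/mol in electronic energy above the minimum at the reactant end of the path at ωB97M-V/def2-TZVP//B3LYP-D3(BJ)/def2-SVP in the gas phase.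

Where does the step end? The closed ring has C9-C3 at 1.50 Å at the product end of the path. The step ends with a -49.8 kcal/mol reaction energy in electronic energy between the minima at the two ends of the path at ωB97M-V/def2-TZVP//B3LYP-D3(BJ)/def2-SVP in the gas phase.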